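The first thought on seeing `Clc1cccc([N:3]=[N+:1]=[N-:6])c1.c1coc([C:2]#[CH:7])n1>>Clc1cccc(-[n:3]2[n:1][n:6][cH:7][c:2]2-c2ncco2)c1` would be of the three-nitrogen chain of the azide adding across the carbon-carbon triple bond. The step drawn here, read from left to right, is a 1,3-dipolar cycloaddition of an azide to an alkyne. Partner A is `[N-:6]=[N+:1]=[N:3]c1cccc(Cl)c1`, which bears N1, N3 and N6, and partner B is `[CH:7]#[C:2]c1ncco1`, which bears C2 and C7. In the drawing, N3 carries the chloroaryl ring, with the chlorine meta to N3. N1 is the middle nitrogen of the chain, with a formal positive charge, and N6 is its open end, with a formal negative charge. C2 carries the oxazolyl ring, and C7 carries the hydrogen of the triple bond. Two bonds form, N3-C2 and N6-C7. The product holds a new five-membered ring, and its two ring substituents stand on adjacent atoms, N3 and C2.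

The forecaster reasoned that the azide must bend and the alkyne must leave linearity before the new bonds can form. A barrier would come from that cost. The forecaster mistook N6 for the more nucleophilic end of the dipole, which in an azide is the substituted nitrogen, here N3. It reasoned that C7 would be the more electrophilic carbon because the oxazolyl ring on C2 would polarise the triple bond toward C7. N6-C7 should then be the shorter of the two new bonds at the transition state. On the same premise, the forecaster judged N3-C2 to be the longer one because that pairing would be electronically less favourable. The forecaster concluded that the transition state would be central, since both distances would stay beyond their product values and the azide would already be clearly bent.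

The distances are the natural place to begin. The optimised structure has N3-C2 at 2.29 Å at the transition state. The forecast of 2.30 Å for N3-C2 was 0.01 Å too long, which counts as a hit. At the other new bond the same structure has N6-C7 at 2.06 Å. The forecast of 2.12 Å for N6-C7 was 0.06 Å too long, which counts as a hit. The ring closes with N3-C2 at 1.37 Å at the product end of the path and N6-C7 at 1.35 Å.

With the distances in hand, the next question is how much bonding they carry. Bond orders are Wiberg bond orders in the IAO basis and charges are IAO charges, at B3LYP-D3(BJ)/def2-SVP. The new contacts show N3-C2 with a bond order of 0.22 at the transition state and N6-C7 with a bond order of 0.36. Two of the bonds carried over from the reactants show N1-N6 with a bond order of 2.10 and C2-C7 with a bond order of 2.47. N3-C2 has covered 18% of the way to its product bond order, and N6-C7 has covered 26% of the way to its product bond order. On average the two forming bonds stand at 22% of their change in bond order. The same structure has a synchronicity of 0.81 at the transition state. Now the place of this structure on the path. The blind forecast that the transition state would be central does not hold: the saddle point is early.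

The frontier levels of the two molecules come next. The list opens with the HOMO of partner A at -6.6 eV at B3LYP-D3(BJ)/def2-SVP and the LUMO of partner A at -1.3 eV at B3LYP-D3(BJ)/def2-SVP. It goes on with the HOMO of partner B at -6.8 eV at B3LYP-D3(BJ)/def2-SVP and the LUMO of partner B at -1.3 eV at B3LYP-D3(BJ)/def2-SVP. Across the pair, the gap from the HOMO of partner A to the LUMO of partner B at B3LYP-D3(BJ)/def2-SVP, 5.3 eV, and the gap from the HOMO of partner B to the LUMO of partner A at B3LYP-D3(BJ)/def2-SVP, 5.4 eV, are about the same. The charge shared between the two molecules is a further question, and the calculation assigns a net charge of -0.01 e on partner A at the transition state and a net charge of 0.01 e on partner B at the transition state.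

Now the energies. The level is ωB97M-V/def2-TZVP//B3LYP-D3(BJ)/def2-SVP in the gas phase, the energies are given in electronic energy and a barrier is counted from the separated molecules, unless something else is named. For the step as a whole, the calculation gives a reaction energy that comes to -72.5 kcal/mol between the separate, relaxed molecules of the two sides, in electronic energy at ωB97M-V/def2-TZVP//B3LYP-D3(BJ)/def2-SVP in the gas phase. The climb to the transition state can be split into parts. The electronic distortion energy of partner B at B3LYP-D3(BJ)/def2-SVP in the gas phase, 7.9 kcal/mol, is smaller than that of partner A, 19.8 kcal/mol. The 19.8 kcal/mol of electronic energy to distort partner A, the 7.9 kcal/mol of electronic energy to distort partner B and the electronic interaction energy of -15.9 kcal/mol between them add up to the barrier of 11.8 kcal/mol in electronic energy above the separated molecules at B3LYP-D3(BJ)/def2-SVP in the gas phase. The height of the climb remains as the closing question, and the step has a barrier that comes to 18.0 kcal/mol above the separated molecules, in electronic energy at ωB97M-V/def2-TZVP//B3LYP-D3(BJ)/def2-SVP in the gas phase. The blind forecast of 25.0 kcal/mol for the barrier in electronic energy above the separated molecules at ωB97M-V/def2-TZVP//B3LYP-D3(BJ)/def2-SVP in the gas phase was 7.0 kcal/mol too high.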